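I take the drawing as it stands. `O=C1CC[N+:7](=[CH2:5])[N-:2]1.Fc1c(F)c(F)c(C[C:8]#[CH:1])c(F)c1F>>O=C1CC[N:7]2[CH2:5][CH:1]=[C:8](Cc3c(F)c(F)c(F)c(F)c3F)[N:2]12`

On the left I see a five-membered ring. N2 and N7 sit next to each other in it, and N2 carries the negative charge. N2 is also bonded to the carbonyl carbon of the ring. N7 carries the positive charge and holds a methylene group, C5, by a double bond. Two ring methylene groups link N7 to the carbonyl carbon.

The second molecule is a terminal alkyne. C1 bears the hydrogen. C8 bears a methylene group, and that methylene group holds a pentafluorophenyl ring.

Now the bonds. C5-C1 forms. N2-C8 forms. That makes two new bonds. C5-N7 drops to a single bond. C1-C8 ends as a double bond. The product has two five-membered rings, and they share N2 and N7.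

The step drawn here, read from left to right, is a 1,3-dipolar cycloaddition of an azomethine imine to an alkyne.

That settles what happens. I still need the height of the step. How high is the barrier? How far does the number differ from level to level? The saddle point and the minima on both sides were optimised at B3LYP-D3(BJ)/def2-SVP. Every other level here is a single point on those geometries. I fix the convention now. The level is B3LYP-D3(BJ)/def2-SVP in the gas phase, the energies are given in electronic energy and a barrier is counted from the separated molecules, unless something else is named.

I take the shifts next, one level at a time. I start with the first of the other levels. In electronic energy in the gas phase, the change from B3LYP-D3(BJ)/def2-SVP to M06-2X/6-31G(d)//B3LYP-D3(BJ)/def2-SVP raises the barrier, counted from the separated molecules, by 1.9 kcal/mol. Now the second. In electronic energy in the gas phase, the change from B3LYP-D3(BJ)/def2-SVP to ωB97X-D/def2-TZVP//B3LYP-D3(BJ)/def2-SVP raises the barrier, counted from the separated molecules, by 8.8 kcal/mol.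

With the shifts done, I write the barriers down in a row. Level after level on the same structures (the saddle point and the minima on both sides, from B3LYP-D3(BJ)/def2-SVP), the barrier in electronic energy above the separated molecules in the gas phase reads 0.2 kcal/mol at B3LYP-D3(BJ)/def2-SVP, 2.1 kcal/mol at M06-2X/6-31G(d) and 9.0 kcal/mol at ωB97X-D/def2-TZVP.

One question remains on the zero. The two molecules also form a complex. What does the barrier read from there? The calculation finds a barrier that comes to 14.7 kcal/mol above the complex of the two partners, in electronic energy at B3LYP-D3(BJ)/def2-SVP in the gas phase. Counted from the complex of the two partners the barrier in electronic energy at B3LYP-D3(BJ)/def2-SVP in the gas phase is 14.5 kcal/mol higher than counted from the separated molecules. Keep basis-set superposition in mind: with a double-zeta basis, partners that sit close use each other's basis functions, so the complex and the saddle point both come out a few kcal/mol too low relative to the separated molecules.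

Now I turn to the step as a whole. What does each level give for the reaction energy? First comes a -64.6 kcal/mol reaction energy between the separate, relaxed molecules of the two sides, in electronic energy at B3LYP-D3(BJ)/def2-SVP in the gas phase. Next comes a -66.0 kcal/mol reaction energy between the separate, relaxed molecules of the two sides, in electronic energy at M06-2X/6-31G(d)//B3LYP-D3(BJ)/def2-SVP in the gas phase. Then comes a -60.5 kcal/mol reaction energy between the separate, relaxed molecules of the two sides, in electronic energy at ωB97X-D/def2-TZVP//B3LYP-D3(BJ)/def2-SVP in the gas phase.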